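`CO/[CH:3]=[CH:5]/[CH:8]=[CH2:7].C/[CH:2]=[CH:4]/C=O>>CO[C@@H:3]1[CH:5]=[CH:8][CH2:7][C@H:2](C)[C@H:4]1C=O`

`[CH2:7]=[CH:8][CH:5]=[CH2:3].C/[CH:2]=[CH:4]/C=O>>C[C@@H:2]1[CH2:7][CH:8]=[CH:5][CH2:3][C@H:4]1C=O`

Each of the two reactions drawn here, read from left to right, is a Diels-Alder reaction.

Same in the methoxy member and the hydrogen member: the partner. It is an unsaturated aldehyde with a methyl group on C2 and a formyl group on C4, the two trans across the C2-C4 double bond. This molecule is the dienophile. The other molecule in each reaction is a four-carbon diene, the chain C3, C5, C8, C7, with C7 as a methylene end. The labels run the same way in both reactions, and one account of the bonds does for both. Two bonds form: C7-C2 and C3-C4. No bond breaks outright. C2-C4 drops to a single bond, C7-C8 drops to a single bond, C5-C3 drops to a single bond, and C8-C5 rises to a double bond. The one change between the reactions is the group on C3. In the methoxy member that is a methoxy group; in the hydrogen member it is plain hydrogen, which leaves C3 a methylene end as well. Either way the group sits directly on a reacting atom: C3 gains the new bond to C4. Each product is a ring of six carbons, C2, C4, C3, C5, C8, C7, with C8-C5 as its double bond. Methyl stands on C2 and formyl on C4, and the methoxy member's product carries methoxy on C3.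

Every barrier below is an electronic energy in the gas phase; for either member a barrier is the height above the separated molecules; the geometries come from B3LYP-D3(BJ)/def2-SVP for both levels; which barrier is the lower is said only for gaps over 1.0 kcal/mol.

The methoxy member comes to a barrier of 10.3 kcal/mol at B3LYP-D3(BJ)/def2-SVP, the hydrogen member to one of 12.9 kcal/mol: the two lie 2.6 kcal/mol apart, and the methoxy member has the lower barrier.

The barriers at ωB97M-V/def2-TZVP are 18.1 kcal/mol for the methoxy member and 19.7 kcal/mol for the hydrogen member; between the two lies a gap of 1.6 kcal/mol, the methoxy member being the lower.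

Set against B3LYP-D3(BJ)/def2-SVP, ωB97M-V/def2-TZVP moves the methoxy member's barrier by +7.8 kcal/mol and the hydrogen member's by +6.8 kcal/mol; the hydrogen member's barrier less the methoxy member's makes a gap of +2.6 kcal/mol before the change and of +1.6 kcal/mol after, a move of 1.0 kcal/mol.

For the 3,504 pairs counted in this class, which 3,747 reactions make up, the median size of a barrier's move is 6.8 kcal/mol, that of a gap's move 0.4 kcal/mol; 0.8 kcal/mol or less is the move of eight gaps in ten; among the 2,050 pairs with a called gap at B3LYP-D3(BJ)/def2-SVP the order is the same at ωB97M-V/def2-TZVP for 1,708, the other way round for 3 and too close to call for 339; the count takes in this pair too.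

Turning to a further pair of the class, what the gap is at B3LYP-D3(BJ)/def2-SVP serves as the estimate at ωB97M-V/def2-TZVP, and eight of ten stay within 0.8 kcal/mol of that; against a gap's 0.4 kcal/mol, a barrier's own median move is 6.8 kcal/mol: twice as much or more; none of these numbers says how accurate either level is.

The gap of this pair moves by 1.0 kcal/mol, which lies beyond the 0.8 kcal/mol that covers eight cases of ten; and the order stands: the lower barrier is the methoxy member's at B3LYP-D3(BJ)/def2-SVP and at ωB97M-V/def2-TZVP.

How often such an estimate holds was counted on some computed cases of the class; for further cases it may hold less often.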